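Formyl member: `[CH2:1]=[CH:6][CH:4]=[CH2:3].C[C:8](C=O)=[CH2:7]>>C[C@@:8]1(C=O)[CH2:3][CH:4]=[CH:6][CH2:1][CH2:7]1`. Methylsulfonyl member: `[CH2:1]=[CH:6][CH:4]=[CH2:3].CS(=O)(=O)[C:8](C)=[CH2:7]>>CS(=O)(=O)[C@@:8]1(C)[CH2:3][CH:4]=[CH:6][CH2:1][CH2:7]1`. Each of the two reactions drawn here, read from left to right, is a Diels-Alder reaction.

Same in both: the diene is butadiene, a chain of four carbons running C1, C6, C4, C3, with methylene ends at C1 and C3. The partner ends in a methylene, C7, double-bonded to C8, and C8 carries a methyl group in both members. Two bonds form, the same two in both reactions: C1-C7 and C3-C8. No bond breaks outright. C1-C6, C4-C3 and C7-C8 each drop to a single bond, and C6-C4 rises to a double bond. The atoms C1, C6, C4, C3, C8 and C7 close into a six-membered ring.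

Now the one change, which is the second group on C8. The formyl member has a formyl group there, joined through its carbon. The methylsulfonyl member has a methylsulfonyl group, joined through its sulfur, which also bears two oxygens and a methyl. So the varied group stands directly on a reacting atom, C8, one end of the new bond C3-C8. Its own bonds stay as drawn. The products are cyclohexenes with the ring double bond at C6-C4, and C8 is a ring carbon bearing the methyl and the varied group.

The geometries come from the gas phase for both media; both members' barriers are counted from the separated molecules; the numbers compared are electronic energies at B3LYP-D3(BJ)/def2-SVP; which barrier is the lower is said only for gaps over 1.0 kcal/mol. For the formyl member the barrier in the gas phase is 13.0 kcal/mol, for the methylsulfonyl member it is 9.3 kcal/mol; the methylsulfonyl member's is the lower by 3.7 kcal/mol. In a conductor-like polarizable continuum model of toluene one finds a barrier of 13.0 kcal/mol for the formyl member and of 10.4 kcal/mol for the methylsulfonyl member: the methylsulfonyl member has the lower barrier, by 2.6 kcal/mol. The formyl member's barrier moves by 0.0 kcal/mol from the gas phase to the conductor-like model of toluene, the methylsulfonyl member's by +1.1 kcal/mol; the gap, the methylsulfonyl member's barrier less the formyl member's, goes from -3.7 kcal/mol to -2.6 kcal/mol: a move of 1.1 kcal/mol. Taking the counted pairs of the class together, 3,493 pairs of 3,736 reactions, the same change of medium moves a barrier by 0.4 kcal/mol in the median and a pair's gap by 0.2 kcal/mol, sizes without sign; eight of ten gaps move by 0.5 kcal/mol or less; among the 2,041 pairs with a called gap in the gas phase the order is the same in the conductor-like model of toluene for 1,891, the other way round for none and too close to call for 150; this pair is among those counted. If a further pair of this class is in question, carry the gap over from the gas phase to the conductor-like model of toluene unchanged and allow 0.5 kcal/mol, which covers eight cases of ten; the barriers themselves move at least twice as far: 0.4 kcal/mol in the median against 0.2 kcal/mol; what is counted is what the change of medium does to a pair's gap, not the error of the continuum model. With 1.1 kcal/mol, the move of this pair's gap lies beyond the allowance of 0.5 kcal/mol; the methylsulfonyl member has the lower barrier in the gas phase and in the conductor-like model of toluene alike: the order holds.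

How often such an estimate holds was counted on some computed cases of the class; for further cases it may hold less often.

B3LYP-D3(BJ)/def2-SVP puts the gas-phase barriers too low: on the same geometries ωB97M-V/def2-TZVP gives 20.2 kcal/mol for the formyl member and 17.6 kcal/mol for the methylsulfonyl member.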